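As drawn in `C[CH:3]=[N+:5]=[N-:4].Fc1cc(F)cc(C[C:2]#[CH:1])c1>>C[C@@H:3]1[N:5]=[N:4][C:2](Cc2cc(F)cc(F)c2)=[CH:1]1`, C3, the carbon end of diazoethane, carries a methyl group and one hydrogen and is doubly bonded to the central nitrogen N5, which bears the formal positive charge; the terminal nitrogen N4 bears the formal negative charge. The partner is a terminal alkyne. Its end carbon C1 carries one hydrogen. Its inner carbon C2 carries a methylene group, which links the triple bond to a phenyl ring with two fluorine atoms, each meta to that methylene group. The two ends of the diazo unit add across the triple bond. C3-C1 forms between the carbon end of the diazo unit and the hydrogen-bearing alkyne carbon, and N4-C2 forms in the same step, between the terminal nitrogen and the alkyne carbon with the methylene group. C3-N5 drops to a single bond, and C1-C2 drops to a double bond. The new ring has five atoms; C3 is now a saturated carbon and a stereocentre, and N4 and N5 no longer carry formal charges.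

A card (a summary in numbers, counted over reactions of one class) of this reaction's class rests on 31 reactions that we have computed ourselves; each is, as drawn, a 1,3-dipolar cycloaddition of a diazo compound to an alkyne; all of them pair a diazo compound with a terminal alkyne; where a reaction has more than one path, the card counts the one that bonds the substituted carbon of the alkyne to the nitrogen end of the dipole. Electronic energies throughout, at ωB97M-V/def2-TZVP//B3LYP-D3(BJ)/def2-SVP in the gas phase; barriers are measured from the separated molecules. Half of the card's barriers lie under 15.5 kcal/mol, half over it; the middle eight tenths reach from 10.4 kcal/mol to 18.7 kcal/mol. The card checks itself: one member is left out and estimated by the median of the rest, and so each in turn; the mean miss is 2.5 kcal/mol, and for 55% of the members the estimate comes within two kcal/mol. Without this reaction in the count the card's median, its estimate, is 15.6 kcal/mol. Computed for this reaction itself, the barrier is 13.7 kcal/mol. This reaction's barrier falls inside the span of eight of ten of the card's barriers. The estimate stands 1.9 kcal/mol too high, which is smaller than the 2.5 kcal/mol that the card errs by on the mean. At the saddle point, C3-C1 measures 2.17 Å to 2.25 Å in eight of ten of the card's reactions, 2.22 Å by the card's estimate and 2.23 Å in the calculation; N4-C2 measures 2.26 Å to 2.41 Å in eight of ten of the card's reactions, 2.34 Å by the card's estimate and 2.39 Å in the calculation.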